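Put yourself in the seat of someone who sees only the two drawings. The forecaster thought at once of a six-membered ring of reacting atoms. It pictured a carbon handed from one neighbour to another while a proton closes the cycle. Here is the reaction, so that you can check the ring for yourself: `[H]/[N:3]=[CH:7]/C(O)C[CH:8]([OH:5])[CH2:6]O>>OC(C[CH:8]=[O:5])[CH:7]([NH2:3])[CH2:6]O`.

What can you read off the drawings? In the reactant C6 is bonded to C8, and C8 bears the hydroxyl group made of O5 and H5. C7 is the imine carbon, doubly bonded to N3. In the product C6 is bonded to C7, the former H5 is bonded to N3, and C8 is an aldehyde carbon. So C8-C6 breaks, C6-C7 forms, O5-H5 breaks and N3-H5 forms. C8-O5 rises to a double bond and C7-N3 drops to a single bond. Count the atoms with me: C6, C8, O5, H5, N3, C7, six in all.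

How did the forecaster go on from there? The forecaster reasoned that the hydroxyl group on C6 would do nothing to steady negative charge on that carbon. It reasoned that the saddle point should therefore keep both partial carbon-carbon bonds in hand. The forecaster thought that the proton transfer would help at both carbons. The forecaster judged that a carbon-carbon reorganisation of this kind would nevertheless be costly in the gas phase, so it expected a high barrier. The forecaster argued that the bonds traded on the two sides should come close to balance, with the product side mildly ahead. From that it expected a central transition state, with both carbon-carbon distances stretched and the forming one expected to be slightly longer than the breaking one.

Now to the calculation, geometry first. The saddle point shows lengths of 2.40 Å for C6-C7 and 1.09 Å for N3-H5 and 2.09 Å for C8-C6 and 1.50 Å for O5-H5 at the transition state. How far has each bond changed there? A word on the yardstick: the charges are IAO charges and the bond orders are of Wiberg's kind, in the IAO basis, at B3LYP-D3(BJ)/def2-SVP on the data set's geometries. For the carbon pair, C8-C6 stands at 52% of its change in bond order at the transition state, and C6-C7 stands at 30% of its change in bond order. For the proton pair, O5-H5 stands at 77% of its change in bond order, and N3-H5 stands at 74% of its change in bond order. Over the whole ring, on average the four forming and breaking bonds stand at 58% of their change in bond order. What does C6 carry in this picture? The calculation puts -0.18 e on C6.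

How high is the saddle point? A convention before any energy: energies are given in electronic energy at B3LYP-D3/TZVP in the gas phase, unless something else is named, and a barrier is counted from the reactant as the data set optimised it on its own. The RGD1 data set gives the energies, at B3LYP-D3/TZVP; ours, on the set's geometries, are the bond orders and charges, at B3LYP-D3(BJ)/def2-SVP; the set assigned the saddle point to this reaction with a trained classifier, and it reports no path followed from it at a DFT level. The calculation gives a 65.5 kcal/mol barrier in electronic energy at B3LYP-D3/TZVP in the gas phase (above the reactant as the data set optimised it on its own). Between the two sides it gives a reaction energy in electronic energy at B3LYP-D3/TZVP in the gas phase (between the molecules of the two sides, each as the data set optimised it on its own) that comes to -5.6 kcal/mol. For the way back it gives a reverse barrier of 71.0 kcal/mol in electronic energy at B3LYP-D3/TZVP in the gas phase (above the product as the data set optimised it on its own).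

That leaves the verdicts, item by item. On the barrier: the blind forecast of 38.0 kcal/mol for the barrier in electronic energy at B3LYP-D3/TZVP in the gas phase (above the reactant as the data set optimised it on its own) came out 27.5 kcal/mol too low. On the position of the transition state: the blind forecast that the transition state would be central holds: this is a central transition state. On the forming carbon-carbon bond: the blind forecast of 2.15 Å for C6-C7 at the transition state came out 0.25 Å too short. On the breaking carbon-carbon bond: the forecast of 2.10 Å for C8-C6 came out 0.01 Å too long, which counts as a hit.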